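How close does a forecast made from the drawn structures alone come to the calculated barrier and transition state of this molecule?

Let us begin with what the forecaster could see: the structures, the bonds that change, the level, the medium and what was asked. It could see no number of the calculation. The reaction in front of it was `C[C@:8]1(c2ccncc2)[CH2:1][O:5][C:4]1=O>>C[C:8](c1ccncc1)=[C:4]=O.[CH2:1]=[O:5]`. The step drawn here, read from left to right, is a [2+2] cycloreversion of a beta-lactone to a ketene and a carbonyl compound.

Read the drawing with me. The starting molecule is a four-membered ring. Going round it, C8 is bonded to C1, C1 to O5, O5 to C4, and C4 back to C8. C8 also bears a methyl group and a pyridine ring, and C4 bears the carbonyl oxygen. Two bonds break, C8-C1 and O5-C4. C8-C4 rises to a double bond in the ketene, and C1-O5 rises to a double bond in formaldehyde.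

Now follow the forecaster's thinking. The forecaster reasoned that C8-C1 would be the weaker of the two breaking bonds. It expected the methyl group and the pyridine ring on C8 to help that bond open. The forecaster thought that O5-C4 would keep partial double-bond character as part of the ester. The forecaster expected both bonds to be stretched at the transition state, with C8-C1 the more strongly stretched. Turning to the energy, the forecaster reasoned that two bonds breaking in one step would have to be paid for. It expected the four-membered ring to supply some driving force, and it reasoned that the barrier should be lower for that. The forecaster also reasoned that the step would cost energy overall. It expected considerable geometric change to be accomplished by the saddle point, and it concluded that the transition state would be late.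

With the forecast told, we can turn to the calculation. Energies are given in electronic energy at ωB97M-V/def2-TZVP//B3LYP-D3(BJ)/def2-SVP in the gas phase, unless something else is named, and a barrier is counted from the minimum at the reactant end of the path. How high is the climb? The calculation arrives at a barrier in electronic energy above the minimum at the reactant end of the path at ωB97M-V/def2-TZVP//B3LYP-D3(BJ)/def2-SVP in the gas phase that comes to 64.2 kcal/mol. The blind forecast of 45.0 kcal/mol for the barrier in electronic energy above the minimum at the reactant end of the path at ωB97M-V/def2-TZVP//B3LYP-D3(BJ)/def2-SVP in the gas phase was 19.2 kcal/mol too low.

Across the whole step, the computed energies give a reaction energy in electronic energy between the minima at the two ends of the path at ωB97M-V/def2-TZVP//B3LYP-D3(BJ)/def2-SVP in the gas phase that comes to 32.1 kcal/mol. The path has a single stage, and its top carries a single imaginary frequency of 425i cm-1. C8-C1 makes up 25% of the stretching of the two breaking bonds in the imaginary mode, and O5-C4 makes up 75% of the stretching of the two breaking bonds in the imaginary mode.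

What does the geometry look like at the top? Take the carbon-carbon ring bond. Here the path runs from a C8-C1 distance of 1.55 Å at the reactant end of the path to a C8-C1 distance of 2.52 Å at the transition state. The forecast of 2.20 Å for C8-C1 was 0.32 Å too short.

Now take the carbon-oxygen bond of the ring. For this one the optimised structures have an O5-C4 distance of 1.36 Å at the reactant end of the path and an O5-C4 distance of 1.68 Å at the transition state. The forecast of 1.90 Å for O5-C4 was 0.22 Å too long.

Lengths are one view of the ring, and electrons give us another. The charges are IAO charges and the bond orders are of Wiberg's kind, in the IAO basis, at B3LYP-D3(BJ)/def2-SVP. Start with the two ring carbons that lose their mutual bond. The first of them has -0.04 e on C8 at the reactant end of the path, and the same atom has -0.13 e on C8 at the transition state. Its partner has -0.04 e on C1 at the reactant end of the path, and then 0.10 e on C1 at the transition state. The other pair of atoms comes next, with -0.35 e on O5 at the reactant end of the path and then -0.31 e on O5 at the transition state. Its carbon partner shows 0.52 e on C4 at the reactant end of the path and then 0.43 e on C4 at the transition state.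

How far have the bonds come? For the two that break, the calculation has a bond order of 0.26 for C8-C1 and a bond order of 0.53 for O5-C4. The two remaining ring bonds carry a bond order of 1.31 for C8-C4 and a bond order of 1.48 for C1-O5. C8-C1 has made 73% of its change in bond order, and O5-C4 has made 50% of its change in bond order. The two breaking bonds have made 62% of their change in bond order on average, and the calculation adds a synchronicity of 0.82 at the transition state. The blind forecast that the transition state would be late holds: the saddle point is late.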